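Which carbon of the thienyl alkyne ends up bonded to the nitrone oxygen, and how high is the barrier for each way of adding?

Good question, and the drawn structures are the place to begin. One partner is the nitrone `COC(=O)C[N+:4](=[CH2:1])[O-:8]`. Its carbon end, C1, carries two hydrogens and nothing else. Its nitrogen, N4, has a formal positive charge and bears a methylene group, and that methylene leads on to the ester group. Its oxygen, O8, has a formal negative charge and is bonded to N4 alone. The other partner is the alkyne `c1csc([C:3]#[CH:9])c1`. Its two ends differ: C3 bears the thienyl ring, while C9 bears a single hydrogen. The ester group stays one methylene away from N4, whereas the thienyl ring sits directly on a reacting atom.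

C1 and O8 are the two nitrone atoms that take up new bonds, and the alkyne carbons are shared out between them. That gives a fork with two branches. On the substituted carbon at oxygen path, drawn as `COC(=O)C[N+:4](=[CH2:1])[O-:8].c1csc([C:3]#[CH:9])c1>>COC(=O)C[N:4]1[CH2:1][CH:9]=[C:3](c2cccs2)[O:8]1`, C1-C9 forms and O8-C3 forms. On the substituted carbon at carbon path, drawn as `COC(=O)C[N+:4](=[CH2:1])[O-:8].c1csc([C:3]#[CH:9])c1>>COC(=O)C[N:4]1[CH2:1][C:3](c2cccs2)=[CH:9][O:8]1`, C1-C3 forms and O8-C9 forms. Both products hold a five-membered ring made of N4, O8, C1 and the two alkyne carbons. On both branches, C1-N4 drops to a single bond and C3-C9 drops from a triple to a double bond.

What can be said from the drawing alone, before any calculation? The forecaster reasoned that O8 would be the electron-rich end of the nitrone and C1 its electrophilic end. The forecaster argued that C9 should carry the larger orbital coefficient of the alkyne, and that the thienyl ring should help C3 bear partial positive character. The forecaster reasoned that pairing C9 with C1 and O8 with C3 should suit both the orbitals and the charges. The forecaster expected that the substituted carbon at oxygen path would have the lower barrier. The forecaster guessed a size for the gap as well.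

What follows is electronic energy at ωB97M-V/def2-TZVP on geometries from B3LYP-D3(BJ)/def2-SVP in the gas phase, with each barrier counted from the separated molecules, wherever nothing else is named. The blind forecast that the substituted carbon at oxygen path would have the lower barrier holds: the barrier in electronic energy above the separated molecules at ωB97M-V/def2-TZVP//B3LYP-D3(BJ)/def2-SVP in the gas phase on the substituted carbon at oxygen path, 8.7 kcal/mol, is lower than that on the substituted carbon at carbon path, 10.4 kcal/mol. As for the size, the blind forecast of 2.5 kcal/mol for the gap by which the substituted carbon at oxygen path would lie below the other, both barriers taken in electronic energy above the separated molecules at ωB97M-V/def2-TZVP//B3LYP-D3(BJ)/def2-SVP in the gas phase, came out 0.8 kcal/mol too large, which counts as a hit.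

Now the two branches can be set side by side. The barrier in electronic energy above the separated molecules at ωB97M-V/def2-TZVP//B3LYP-D3(BJ)/def2-SVP in the gas phase of the substituted carbon at carbon path lies 1.7 kcal/mol above that of the substituted carbon at oxygen path. In the calculation, the substituted carbon at oxygen path is favoured over the substituted carbon at carbon path, of the paths computed. Turning to the two ring products, the reaction energy in electronic energy between the separate, relaxed molecules of the two sides at ωB97M-V/def2-TZVP//B3LYP-D3(BJ)/def2-SVP in the gas phase on the substituted carbon at carbon path, -53.7 kcal/mol, is higher than that on the substituted carbon at oxygen path, -55.6 kcal/mol.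

What do the two transition states look like? At each one the reacting atoms form a ring of five atoms. Before we read their bonds, one definition: by bond order is meant the Wiberg bond order in the IAO basis, by charge the IAO charge, at B3LYP-D3(BJ)/def2-SVP. The transition state is early in both paths.

How far has each new bond come? Along one branch, C1-C9 stands at 34% of its change in bond order at the transition state of the substituted carbon at oxygen path, and O8-C3 stands at 23% of its change in bond order. On the other branch, C1-C3 stands at 30% of its change in bond order at the transition state of the substituted carbon at carbon path, and O8-C9 stands at 31% of its change in bond order. O8-C9 and C1-C3 are about equally far along at the transition state of the substituted carbon at carbon path.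

Where does the charge sit at these two saddle points? Begin with the nitrone ends. The charge on C1 at the transition state of the substituted carbon at oxygen path, -0.19 e, and that at the transition state of the substituted carbon at carbon path, -0.19 e, are about the same. At the oxygen, the charge on O8 at the transition state of the substituted carbon at oxygen path, -0.44 e, is more negative than that at the transition state of the substituted carbon at carbon path, -0.41 e. Then look at the alkyne, whose two carbons show C3 with a charge of 0.00 e at the transition state of the substituted carbon at oxygen path and C9 with a charge of -0.25 e. On the other branch, the alkyne carbons show C3 with a charge of -0.11 e at the transition state of the substituted carbon at carbon path and C9 with a charge of -0.14 e.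

Finally, the barrier in electronic energy above the separated molecules at B3LYP-D3(BJ)/def2-SVP in the gas phase on the substituted carbon at carbon path, 4.6 kcal/mol, is higher than that on the substituted carbon at oxygen path, 2.1 kcal/mol.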